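Student: If I quote a barrier for the rearrangement of `[CH2:3]=[CH:9][O:7][CH2:8]/[CH:5]=[CH:6]\Br`, how far does the number depend on the level I name with it?

Tutor: Let us begin with the bonds. C3-C6 forms, and O7-C8 breaks. Around these two, the drawn structures change as follows: C9-O7 rises to a double bond, C8-C5 rises to a double bond, C3-C9 drops to a single bond, and C5-C6 drops to a single bond. With labels the whole step reads `Br/[CH:6]=[CH:5]\[CH2:8][O:7][CH:9]=[CH2:3]>>Br[C@H:6]([CH2:3][CH:9]=[O:7])[CH:5]=[CH2:8]`. The vinyl ether end, C3, reaches across to C6, the carbon that bears the bromine, while the oxygen lets go of the methylene carbon C8. What comes out is the aldehyde `C=C[C@H](Br)CC=O`, with the bromine now on a carbon that has four different neighbours. At the saddle point the reacting atoms form a ring of six atoms, in a chair shape.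

Before any energy, the convention: the level is B3LYP-D3(BJ)/def2-SVP in the gas phase and the energies are given in electronic energy, unless something else is named; a barrier is counted from the reactant at its lowest located minimum. The saddle point and the minima on both sides were optimised there. The other levels are single points on those structures.

That leaves two questions. What does a change of basis set, with the same functional name kept, do to the barrier of this step? And what does a change of functional name, with the basis set kept, do to it?

Take the shifts first. For the basis set, going from B3LYP-D3(BJ)/def2-SVP to B3LYP-D3(BJ)/6-31G(d)//B3LYP-D3(BJ)/def2-SVP, in electronic energy in the gas phase, lowers the barrier, counted from the reactant at its lowest located minimum, by 1.8 kcal/mol. For the other change, going from B3LYP-D3(BJ)/def2-SVP to ωB97X-D/def2-SVP//B3LYP-D3(BJ)/def2-SVP, in electronic energy in the gas phase, raises the barrier, counted from the reactant at its lowest located minimum, by 7.5 kcal/mol.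

Now the barriers themselves, in the same order of levels. The calculation finds that, with the saddle point and the minima on both sides kept as optimised at B3LYP-D3(BJ)/def2-SVP, the barrier in electronic energy above the reactant at its lowest located minimum in the gas phase comes to 30.5 kcal/mol at B3LYP-D3(BJ)/def2-SVP, 28.7 kcal/mol at B3LYP-D3(BJ)/6-31G(d) and 38.0 kcal/mol at ωB97X-D/def2-SVP.

You also asked earlier what the step gives back once the aldehyde is made, so here are the reaction energies, one level at a time. The geometry's own level yields a reaction energy of -17.7 kcal/mol in electronic energy between the separate, relaxed molecules of the two sides at B3LYP-D3(BJ)/def2-SVP in the gas phase. With the other basis set comes a reaction energy of -19.3 kcal/mol in electronic energy between the separate, relaxed molecules of the two sides at B3LYP-D3(BJ)/6-31G(d)//B3LYP-D3(BJ)/def2-SVP in the gas phase. The remaining single points give a reaction energy of -18.4 kcal/mol in electronic energy between the separate, relaxed molecules of the two sides at ωB97X-D/def2-SVP//B3LYP-D3(BJ)/def2-SVP in the gas phase.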